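On the five-membered ring of `C[N:3]1[C:10](=[O:2])[C:7](=[O:1])[CH:9]=[C:4]1c1ccc(-c2ncco2)cc1`, N3 carries a methyl group and has two ring neighbours, C10 and C4. C4 carries a benzene ring, and that benzene ring has an oxazole ring bonded at its para position through the oxazole carbon lying between nitrogen and oxygen. C9, next to C4, carries one hydrogen and is joined to C4 by the ring's one carbon-carbon double bond. C7 and C10 are neighbouring carbonyl carbons: C7 bears O1 and C10 bears O2. C10 sits between N3 and C7, so it is an amide carbonyl carbon and C7 a ketone carbonyl carbon. The step as drawn is `C[N:3]1[C:10](=[O:2])[C:7](=[O:1])[CH:9]=[C:4]1c1ccc(-c2ncco2)cc1>>C/[N:3]=[C:4](\c1ccc(-c2ncco2)cc1)[CH:9]=[C:7]=[O:1].[C-:10]#[O+:2]`. The step drawn here, read from left to right, is a loss of carbon monoxide from a pyrrole-2,3-dione to an imidoylketene.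

Two bonds break, N3-C10 and C10-C7, and both belong to C10. With them gone, C10 and O2 have no link to the rest of the molecule, and they depart as `[C-:10]#[O+:2]`, in which C10-O2 is a triple bond, with a formal negative charge on C10 and a formal positive charge on O2. The ring is opened, and what remains is the open chain `C/[N:3]=[C:4](\c1ccc(-c2ncco2)cc1)[CH:9]=[C:7]=[O:1]`. N3-C4 rises to a double bond, an imine in which N3 still bears its methyl group and C4 still bears the aryl group. C9-C4 drops to a single bond, and C7-C9 rises to a double bond. C7 now bears two double bonds, to C9 and to O1: this is the ketene end of the chain, and C9 keeps its hydrogen.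

On geometries from B3LYP-D3(BJ)/def2-SVP throughout: electronic energies in the gas phase, with barriers from the reactant at its lowest located minimum. The barrier of this step: 45.5 kcal/mol at B3LYP-D3(BJ)/def2-SVP; 43.3 kcal/mol at ωB97M-V/def2-TZVP; the move, -2.2 kcal/mol. Eight of ten of the 84 steps of its class computed alike show a move between -3.9 kcal/mol and -1.6 kcal/mol, with a median of -2.6 kcal/mol: this step lies inside that span. What to allow for on a next step of this class computed alike: 1.3 kcal/mol around the barrier at B3LYP-D3(BJ)/def2-SVP with the class's median added, as in eight of ten or more of these steps. Held against this step: the sum, 42.9 kcal/mol, lies 0.4 kcal/mol from the barrier at ωB97M-V/def2-TZVP, 43.3 kcal/mol: inside the allowance.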